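The step as drawn is `Fc1cccc(/[CH:2]=[S+:5]/[O-:4])c1.CS[CH:3]=[CH2:1]>>CS[C@H:3]1[O:4][S:5][C@H:2](c2cccc(F)c2)[CH2:1]1`. C2 carries one hydrogen and a phenyl ring with a fluorine meta to C2, and it is double-bonded to S5. S5 carries O4, with a formal positive charge on S5 and a formal negative charge on O4. In the other partner, C3 bears the methylthio group and C1 is the terminal methylene end. The bonds C2-C1 and O4-C3 form, while C1-C3 and C2-S5 each drop to a single bond. The ring of the product holds five atoms: C1, C2, S5, O4 and C3. The step drawn here, read from left to right, is a 1,3-dipolar cycloaddition of a sulfine (a thiocarbonyl oxide) to an alkene. The path treated here is the exo one, with the methylthio group as the reference group.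

The forecaster reasoned that C1 would be the electron-rich end of the alkene and C2 the electron-poor end of the dipole. It reasoned that the methylthio group should push electron density toward C1 and accelerate bond formation there. The forecaster judged that the fluorinated aryl group should have a small net effect on the barrier. The forecaster reasoned that trading two pi bonds for two sigma bonds should be strongly favourable. It reasoned that the weak oxygen-sulfur single bond and the lost conjugation of the sulfine with the aryl ring should keep the energy release clearly below that of a ring closure among carbons alone.

Throughout, unless something else is named, an energy here is an electronic energy at ωB97M-V/def2-TZVP on geometries from B3LYP-D3(BJ)/def2-SVP in the gas phase, and a barrier is counted from the separated molecules. Here the calculation gives a barrier of 11.9 kcal/mol in electronic energy above the separated molecules at ωB97M-V/def2-TZVP//B3LYP-D3(BJ)/def2-SVP in the gas phase. As for the height of this saddle point, the blind forecast of 16.0 kcal/mol for the barrier in electronic energy above the separated molecules at ωB97M-V/def2-TZVP//B3LYP-D3(BJ)/def2-SVP in the gas phase lies 4.1 kcal/mol over the calculated value.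

The first correction to the bare electronic energy is the zero-point term, which brings a barrier of 13.6 kcal/mol in electronic energy with zero-point energy above the separated molecules at ωB97M-V/def2-TZVP//B3LYP-D3(BJ)/def2-SVP in the gas phase. The enthalpy of activation is the heat content of the saddle point minus that of the starting molecules at constant pressure. For this step the calculation places a barrier of 12.9 kcal/mol in enthalpy above the separated molecules at ωB97M-V/def2-TZVP//B3LYP-D3(BJ)/def2-SVP in the gas phase. Next comes a barrier of 27.3 kcal/mol in free energy (harmonic, 1 atm) above the separated molecules at ωB97M-V/def2-TZVP//B3LYP-D3(BJ)/def2-SVP in the gas phase. Treating the low modes differently brings a barrier of 27.7 kcal/mol in free energy (low modes after Grimme, 1 atm) above the separated molecules at ωB97M-V/def2-TZVP//B3LYP-D3(BJ)/def2-SVP in the gas phase. Changing the standard state brings a barrier of 25.4 kcal/mol in free energy (harmonic, 1 M) above the separated molecules at ωB97M-V/def2-TZVP//B3LYP-D3(BJ)/def2-SVP in the gas phase and a barrier of 25.8 kcal/mol in free energy (low modes after Grimme, 1 M) above the separated molecules at ωB97M-V/def2-TZVP//B3LYP-D3(BJ)/def2-SVP in the gas phase.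

The count can also start at the reactant end of the path, where the two partners lie as a complex. That zero brings a barrier of 18.8 kcal/mol in electronic energy above the complex of the two partners at ωB97M-V/def2-TZVP//B3LYP-D3(BJ)/def2-SVP in the gas phase. Among the free energies, the same zero carries a barrier of 21.3 kcal/mol in free energy (low modes after Grimme, 1 M) above the complex of the two partners at ωB97M-V/def2-TZVP//B3LYP-D3(BJ)/def2-SVP in the gas phase.

The step ends in the ring. The smaller basis gives a reaction energy in electronic energy between the minima at the two ends of the path at B3LYP-D3(BJ)/def2-SVP in the gas phase that comes to -32.8 kcal/mol. The path has a reaction energy in electronic energy between the minima at the two ends of the path at ωB97M-V/def2-TZVP//B3LYP-D3(BJ)/def2-SVP in the gas phase that comes to -30.6 kcal/mol. The step shows a reaction energy in electronic energy between the separate, relaxed molecules of the two sides at ωB97M-V/def2-TZVP//B3LYP-D3(BJ)/def2-SVP in the gas phase that comes to -37.7 kcal/mol. The blind forecast of -24.0 kcal/mol for the reaction energy in electronic energy between the separate, relaxed molecules of the two sides at ωB97M-V/def2-TZVP//B3LYP-D3(BJ)/def2-SVP in the gas phase lies 13.7 kcal/mol over the calculated value.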